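`CN(C)[C@@H]1[C@@H](C#N)[C@:5]2(C)[N:3]=[N:2][C@H:1]1[N:7]=[N:4]2`

How does this bridged bicycle shed a molecule of dinitrogen, and how high is the climb?

Start with what is drawn, and take the two bridgehead carbons in turn. C5 carries a methyl group, and its carbon neighbour carries the cyano group. C1 carries a hydrogen, and its carbon neighbour carries the dimethylamino group. Those two neighbours form one bridge between C5 and C1. The other two bridges are pairs of doubly bonded nitrogens: N3 and N2 in one, N4 and N7 in the other. Here is the step as drawn: `CN(C)[C@@H]1[C@@H](C#N)[C@:5]2(C)[N:3]=[N:2][C@H:1]1[N:7]=[N:4]2>>CN(C)[C@@H]1[C@@H](C#N)[C:5](C)=[N:3][N:2]=[CH:1]1.[N:7]#[N:4]`.

As drawn, from left to right, this step is a retro-Diels-Alder loss of dinitrogen from the bicyclic adduct of an azine and an alkene.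

Two bonds break, C5-N4 and N7-C1, and N4 and N7 leave as dinitrogen, with N4-N7 rising from a double to a triple bond. In what stays behind, C5-N3 and C1-N2 rise to double bonds, and N2-N3 drops to a single bond. The ring left behind has six members.

Now to what one would expect from these structures. The forecaster reasoned that the stability of dinitrogen should make the step strongly downhill and the transition state early. The forecaster expected that driving force and the second nitrogen bridge to hold the barrier down. The forecaster judged C5-N4 the weaker bond at the methyl-bearing C5, so it expected that bond to break first and N7-C1 to lag. The forecaster also expected one continuous stage with no intermediate.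

Now to the calculation. What follows is electronic energy at B3LYP-D3(BJ)/def2-SVP in the gas phase, with each barrier counted from the minimum at the reactant end of the path, wherever nothing else is named. Bond orders are Wiberg bond orders in the IAO basis.

Where does the transition state lie? The transition state comes at 29% of the stretch of the path in which the bonds change. Take C5-N4 and N7-C1 there: once 29% of the stretch of the path in which the bonds change lies behind, the electronic energy at B3LYP-D3(BJ)/def2-SVP in the gas phase has come to 9.3 kcal/mol above the minimum at the reactant end of the path; C5-N4 measures 1.86 Å (bond order 0.52), N7-C1 measures 1.77 Å (0.60). The blind forecast that the transition state would be early does not hold: the two breaking bonds have made 42% of their change in bond order at the transition state, on average: by that measure (under 40% early, over 60% late) it is central; where it lies on the way, in per cent of the stretch, is another measure.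

How high is the climb? The calculation arrives at a barrier of 11.7 kcal/mol in electronic energy above the minimum at the reactant end of the path at ωB97M-V/def2-TZVP//B3LYP-D3(BJ)/def2-SVP in the gas phase. On the path itself the figure is a barrier of 9.3 kcal/mol in electronic energy above the minimum at the reactant end of the path at B3LYP-D3(BJ)/def2-SVP in the gas phase. The blind forecast of 18.0 kcal/mol for the barrier in electronic energy above the minimum at the reactant end of the path at B3LYP-D3(BJ)/def2-SVP in the gas phase came out 8.7 kcal/mol too high.

Do the two breaking bonds, C5-N4 and N7-C1, change together or one after the other? The blind forecast that C5-N4 would change before N7-C1 along the path has the numbers leaning in its favour: they put C5-N4 ahead at the transition state, though not by enough on every measure for a firm call. As for the shape of the path, the forecast that the path would run in one stage holds: along the path the bonds change in one stage.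

Look once more at C5-N4 and N7-C1: once 99% of the stretch of the path in which the bonds change lies behind, the electronic energy at B3LYP-D3(BJ)/def2-SVP in the gas phase has come to 18.8 kcal/mol below the minimum at the reactant end of the path; C5-N4 measures 2.50 Å (bond order 0.04), N7-C1 measures 2.46 Å (0.06). The path goes on beyond the point at 99% of that stretch: the energy there is still 15.4 kcal/mol above the minimum at the product end of the path. The whole step comes to a reaction energy of -34.2 kcal/mol in electronic energy between the minima at the two ends of the path at B3LYP-D3(BJ)/def2-SVP in the gas phase.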